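What could the forecaster see, and what lay hidden from it? It could see the drawn reaction and the bonds that change; it could see no number of the calculation.

The drawing is `CS[C:2]([O:7][CH2:6][C:4](C)=[CH2:9])=[S:3]>>CS[C:2](=[O:7])[S:3][CH2:9][C:4](C)=[CH2:6]`. In the reactant, C2 carries a methylthio group, a double bond to S3 and a single bond to O7. O7 is joined to C6, and C6 is joined to C4, which bears a methyl group and a double bond to C9. In the product, S3-C9 is a new bond and O7-C6 is lost, so one bond forms and one breaks. C2-O7 rises to a double bond while S3-C2 drops to a single bond. C6-C4 rises to a double bond while C4-C9 drops to a single bond. The methyl group stays on C4 and the methylthio group stays on C2.

The step drawn here, read from left to right, is a concerted [3,3] rearrangement of an O-allylic thiono compound to the S-allylic thiolo compound.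

Where on the path should the transition state lie? The forecaster reasoned that a carbon-oxygen double bond was worth much more than a carbon-sulfur double bond, so the step should release energy. With that driving force the transition state should be early. The breaking bond should then be stretched moderately and the forming bond should still be long. The forecaster also pictured the forming bond as loose and out of step with the breaking bond, which should add to the case for an early transition state.

What should the two changing bonds look like at that point? Sulfur was thought to be large and soft, so the S3-C9 contact should be long. O7-C6 should lengthen from its starting value as it breaks.

What should the climb cost? The forecaster argued that a boat arrangement would suffer from eclipsing and from repulsion across the ring between the sulfur region and the alkene. That cost should add to the barrier.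

What form does the ring take in the calculation? At the transition state the reacting atoms O7, C6, C4, C9, S3 and C2 form a ring of six atoms, and these lie roughly as in the boat form of cyclohexane.

How far apart are the atoms of the forming bond? The finished bond has an S3-C9 distance of 1.84 Å at the product end of the path. The optimised structure has an S3-C9 distance of 2.60 Å at the transition state, and the forecast of 2.60 Å for S3-C9 came out exactly right, which counts as a hit.

And the breaking bond? It starts from an O7-C6 distance of 1.44 Å at the reactant end of the path. The calculation then has an O7-C6 distance of 1.93 Å at the transition state, and the forecast of 2.05 Å for O7-C6 came out 0.12 Å too long, which counts as a hit.

How high is the climb? Energies are given in electronic energy at B3LYP-D3(BJ)/def2-TZVP//B3LYP-D3(BJ)/def2-SVP in the gas phase, unless something else is named, and a barrier is counted from the minimum at the reactant end of the path. The calculation places on this step a barrier in electronic energy above the minimum at the reactant end of the path at B3LYP-D3(BJ)/def2-TZVP//B3LYP-D3(BJ)/def2-SVP in the gas phase that comes to 25.0 kcal/mol. The blind forecast of 27.0 kcal/mol for the barrier in electronic energy above the minimum at the reactant end of the path at B3LYP-D3(BJ)/def2-TZVP//B3LYP-D3(BJ)/def2-SVP in the gas phase came out 2.0 kcal/mol too high, which counts as a hit.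

What separates the two ends of the step? The computed answer is a reaction energy of -13.1 kcal/mol in electronic energy between the minima at the two ends of the path at B3LYP-D3(BJ)/def2-TZVP//B3LYP-D3(BJ)/def2-SVP in the gas phase.

How far have the bonds come at the top of the climb? Bond orders are Wiberg bond orders in the IAO basis and charges are IAO charges, at B3LYP-D3(BJ)/def2-SVP. The two drawn changes appear as an S3-C9 bond order of 0.29 at the transition state and an O7-C6 bond order of 0.40. Around C2, the structure holds a C2-O7 bond order of 1.45 and an S3-C2 bond order of 1.38. Around C4, it holds a C6-C4 bond order of 1.33 and a C4-C9 bond order of 1.53. S3-C9 stands at 29% of its change in bond order, and O7-C6 stands at 55% of its change in bond order. The two forming and breaking bonds have made 42% of their change in bond order on average.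

How do the two bonds stand to each other? At the transition state, O7-C6 is further along than S3-C9. Along the path S3-C9 lags behind O7-C6. The step carries a synchronicity of 0.70 at the transition state. The path has a single stage.

Where on the path does the transition state stand? The blind forecast that the transition state would be early does not hold: this is a central transition state.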